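Which bonds change in the step `COC(=O)[C@:8]12[C@@H]3C[C@@H]3[C@H:9]([CH:3]=[CH:5]1)[O:2][C:7]2=O>>COC(=O)[C:8]1=[CH:5][CH:3]=[CH:9][C@H]2C[C@H]21.O=[C:7]=[O:2]`, and where does this step stand within its class?

As drawn, from left to right, this step is a retro-Diels-Alder loss of carbon dioxide from the bicyclic adduct of a 2-pyrone and an alkene.

Two bonds have to break, C8-C7 and C9-O2, and no atom pair that is apart in the reactant is joined on the product side. C8-C5 rises to a double bond, C3-C9 rises to a double bond and O2-C7 rises to a double bond, while C5-C3 drops to a single bond.

The reactant holds a six-membered carbocycle, a two-atom lactone bridge across it, and a three-membered ring fused to it. C8 carries the methyl ester group, C7, C5 and one carbon of the three-membered ring, and it bears no hydrogen. C9 carries O2, C3, the other carbon of that ring and one hydrogen. C3 and C5 bear one hydrogen each, and C7 carries a carbonyl oxygen beside O2.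

Two molecules stand on the product side. One is a six-membered carbocycle fused to a three-membered ring, with the methyl ester group on C8 and one hydrogen on each of C5, C3 and C9. The other is carbon dioxide, made up of C7, O2 and the carbonyl oxygen of C7.

The comparison is of electronic energies in the gas phase; one set of geometries, optimised at B3LYP-D3(BJ)/def2-SVP, serves both levels; each reaction energy is taken between the separate, relaxed molecules of the two sides. The reaction energy of this step is -17.4 kcal/mol at M06-2X/def2-TZVP, -14.4 kcal/mol at ωB97M-V/def2-TZVP; the shift is +3.0 kcal/mol. Over 384 counted steps of this class, the median shift is +1.8 kcal/mol and eight of ten fall between +1.4 kcal/mol and +2.4 kcal/mol; this step is among those counted and lies over that span. As to a further step of the class, the class's rule gives its reaction energy at ωB97M-V/def2-TZVP as the one at M06-2X/def2-TZVP plus 1.8 kcal/mol, give or take 0.6 kcal/mol (how far the span above reaches from its median); such a margin covers the move from one level to the other and says nothing of the error left at the second. For this step the rule yields -17.4 kcal/mol plus 1.8 kcal/mol, that is -15.6 kcal/mol; at ωB97M-V/def2-TZVP the calculation gives -14.4 kcal/mol; 1.2 kcal/mol apart, outside the margin.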